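Which bonds have to be made and broken, and between which labelled atoms, in `COC(=O)[c:2]1c(=O)o[cH:1][cH:5][cH:8]1.c1coc([CH:6]=[CH2:4])n1>>COC(=O)[C@@:2]12C(=O)O[C@@H:1]([CH:5]=[CH:8]1)[C@H:6](c1ncco1)[CH2:4]2`?

Two bonds form, C2-C4 and C1-C6, and none breaks. As drawn, from left to right, this step is a Diels-Alder reaction of a 2-pyrone with an alkene.

Take the two molecules in turn. The pyrone `COC(=O)[c:2]1[cH:8][cH:5][cH:1]oc1=O` is a six-membered ring of five carbons and one oxygen, closed as a lactone: the ring oxygen is bonded to the ring carbonyl carbon and to C1. From the carbonyl carbon the ring runs on to C2, then C8, C5 and C1. Each of C1, C5 and C8 carries one hydrogen. C2 carries no hydrogen; it bears the methyl ester group.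

The alkene `[CH2:4]=[CH:6]c1ncco1` is a vinyl group on an oxazole, a five-membered ring with one nitrogen and one oxygen. C6 carries one hydrogen and is bonded to the ring carbon that stands between that nitrogen and that oxygen. C4 is the methylene end.

The new bond C2-C4 joins the ester-bearing carbon to the methylene end, and the new bond C1-C6 joins the oxygen-bearing carbon to the oxazole-bearing carbon. In the same step C4-C6 drops to a single bond, C2-C8 and C5-C1 each drop to a single bond, and C8-C5 rises to a double bond.

The product `COC(=O)[C@:2]12[CH:8]=[CH:5][C@H:1](OC1=O)[C@H:6](c1ncco1)[CH2:4]2` holds a new six-membered carbon ring, C1, C5, C8, C2, C4 and C6, and the lactone now bridges C2 and C1. C2 now bears four carbons: the ester carbon, the lactone carbonyl carbon, C8 and C4. C1 bears the ring oxygen, C5, C6 and its hydrogen.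

The geometries come from B3LYP-D3(BJ)/def2-SVP; the barriers, electronic energies in the gas phase, count from the separated molecules. The barrier of this step: 14.3 kcal/mol at B3LYP-D3(BJ)/def2-SVP; 19.2 kcal/mol at B3LYP-D3(BJ)/def2-TZVP; the move, +4.9 kcal/mol. Among the 31 steps of its class computed alike the median move is +4.9 kcal/mol; between +4.1 kcal/mol and +6.2 kcal/mol lie eight of ten: this step lies inside that span. For a next step of this class computed alike: add the class's median to the barrier at B3LYP-D3(BJ)/def2-SVP and allow for 1.3 kcal/mol: so near the sum came to the barrier at B3LYP-D3(BJ)/def2-TZVP in eight of ten or more of these steps. Held against this step: the sum, 19.2 kcal/mol, lies 0.0 kcal/mol from the barrier at B3LYP-D3(BJ)/def2-TZVP, 19.2 kcal/mol: inside the allowance.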